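Here is what we have on the board: `FC(F)(F)C[C:1]#[CH:7].C[B:4](C)[Cl:2]>>C[B:4](C)/[CH:7]=[C:1](/CC(F)(F)F)[Cl:2]`. Reading the left side, C7 carries a hydrogen, and C1 carries a methylene group that leads on to the trifluoromethyl group. B4 carries two methyl groups and Cl2. On the right side, B4 stands on C7 with its two methyl groups, Cl2 stands on C1, and the hydrogen and the methylene group stay on their carbons. C7-C1 is drawn triple on the left and double on the right. Two bonds form, C7-B4 and C1-Cl2, and one breaks, B4-Cl2.

The step drawn here, read from left to right, is a haloboration of an alkyne, boron and the halogen adding to one side over four centres.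

We have two questions. How high is the saddle point between these two sides? And how far does that number differ from one level to the next?

The saddle point and the minima on both sides are optimised at B3LYP-D3(BJ)/def2-SVP, and each of the other levels is a single point on those structures. What follows is electronic energy at B3LYP-D3(BJ)/def2-SVP in the gas phase, with each barrier counted from the separated molecules, wherever nothing else is named. The calculation gives a barrier of 15.1 kcal/mol at B3LYP-D3(BJ)/def2-SVP in the gas phase, in electronic energy, above the separated molecules. Across the arrow we have a -15.9 kcal/mol reaction energy at B3LYP-D3(BJ)/def2-SVP in the gas phase, in electronic energy, between the separate, relaxed molecules of the two sides.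

Let us write the next line on the board. This single point comes out at a barrier of 21.8 kcal/mol at B3LYP/def2-SVP//B3LYP-D3(BJ)/def2-SVP in the gas phase, in electronic energy, above the separated molecules. For the two sides it has a -9.8 kcal/mol reaction energy at B3LYP/def2-SVP//B3LYP-D3(BJ)/def2-SVP in the gas phase, in electronic energy, between the separate, relaxed molecules of the two sides. Going from B3LYP-D3(BJ)/def2-SVP to B3LYP/def2-SVP//B3LYP-D3(BJ)/def2-SVP, in electronic energy in the gas phase, raises the barrier, counted from the separated molecules, by 6.7 kcal/mol.

Now we change the functional and take its two basis sets in turn. Here we read a barrier of 17.8 kcal/mol at M06-2X/6-31G(d)//B3LYP-D3(BJ)/def2-SVP in the gas phase, in electronic energy, above the separated molecules. Its value for the two sides is a -14.3 kcal/mol reaction energy at M06-2X/6-31G(d)//B3LYP-D3(BJ)/def2-SVP in the gas phase, in electronic energy, between the separate, relaxed molecules of the two sides. Going from B3LYP-D3(BJ)/def2-SVP to M06-2X/6-31G(d)//B3LYP-D3(BJ)/def2-SVP, in electronic energy in the gas phase, raises the barrier, counted from the separated molecules, by 2.7 kcal/mol.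

We keep that functional and move to its second basis set. That single point has a barrier of 21.2 kcal/mol at M06-2X/def2-TZVP//B3LYP-D3(BJ)/def2-SVP in the gas phase, in electronic energy, above the separated molecules. Between the two sides stands a -10.9 kcal/mol reaction energy at M06-2X/def2-TZVP//B3LYP-D3(BJ)/def2-SVP in the gas phase, in electronic energy, between the separate, relaxed molecules of the two sides. Going from B3LYP-D3(BJ)/def2-SVP to M06-2X/def2-TZVP//B3LYP-D3(BJ)/def2-SVP, in electronic energy in the gas phase, raises the barrier, counted from the separated molecules, by 6.1 kcal/mol.

One functional remains, again with two basis sets. The same saddle point now carries a barrier of 20.3 kcal/mol at ωB97X-D/6-311+G(d,p)//B3LYP-D3(BJ)/def2-SVP in the gas phase, in electronic energy, above the separated molecules. Across the arrow we write a -12.6 kcal/mol reaction energy at ωB97X-D/6-311+G(d,p)//B3LYP-D3(BJ)/def2-SVP in the gas phase, in electronic energy, between the separate, relaxed molecules of the two sides. Going from B3LYP-D3(BJ)/def2-SVP to ωB97X-D/6-311+G(d,p)//B3LYP-D3(BJ)/def2-SVP, in electronic energy in the gas phase, raises the barrier, counted from the separated molecules, by 5.2 kcal/mol.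

One line is left on the board. Its single point gives a barrier of 20.6 kcal/mol at ωB97X-D/def2-TZVP//B3LYP-D3(BJ)/def2-SVP in the gas phase, in electronic energy, above the separated molecules. For the two sides we note a -12.8 kcal/mol reaction energy at ωB97X-D/def2-TZVP//B3LYP-D3(BJ)/def2-SVP in the gas phase, in electronic energy, between the separate, relaxed molecules of the two sides. Going from B3LYP-D3(BJ)/def2-SVP to ωB97X-D/def2-TZVP//B3LYP-D3(BJ)/def2-SVP, in electronic energy in the gas phase, raises the barrier, counted from the separated molecules, by 5.5 kcal/mol.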